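`C[CH3:4].[H]/[N:1]=[CH:7]/[C:5](N)=[C:10]=[NH:8]`

C4-C10 and N1-H4 have to be made and C4-H4 has to be broken in `C[CH3:4].[H]/[N:1]=[CH:7]/[C:5](N)=[C:10]=[NH:8]>>[H]/[N:8]=[C:10](\[C:5](N)=[CH:7]/[NH2:1])[CH2:4]C`. A carbon-carbon bond forms, a hydrogen-nitrogen bond forms, a carbon-hydrogen bond breaks, a carbon-carbon single bond becomes a double bond, a carbon-carbon double bond becomes a single bond and a carbon-nitrogen double bond becomes a single bond: this pattern the step shares with the other members of its class, steps that start from two molecules, all from a public data set, all recomputed at one level. For the class it counts which bonds change and which of them share an atom, nothing else in the molecules; no member has more than 9 non-hydrogen atoms.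

What are the two molecules? The first is ethane, and C4 is one of its two carbons: it bears a methyl group, H4 and two further hydrogens. The second is an open chain running N1, C7, C5, C10, N8. N1 bears one hydrogen and is double-bonded to C7, which bears one hydrogen and is singly bonded to C5. C5 bears an amino group and is double-bonded to C10. C10 bears no hydrogen and is double-bonded to N8, which bears one hydrogen.

Which bonds of the chain change as drawn? N1-C7 drops to a single bond, C5-C7 rises to a double bond and C5-C10 drops to a single bond.

Which atoms make up the ring at the saddle point? C4, H4, N1, C7, C5 and C10 form it, and N8 lies outside.

What is new in the product? C10 bears an ethyl group, with C4 as its methylene end, and N1 is an amino nitrogen with two hydrogens.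

B3LYP-D3(BJ)/def2-SVP, gas phase, for energies, geometries and harmonic frequencies alike; in this class two molecules meet at the saddle point, and both barriers count from the separated molecules. Vibrations keep half a quantum each even at absolute zero: the zero-point energy; its change on the way to the saddle point goes into the barrier. This step's barrier goes from 45.1 kcal/mol in electronic energy to 43.1 kcal/mol with zero-point energy: by -2.0 kcal/mol. 48 steps counted for the class: a median correction of -1.2 kcal/mol, four in five between -2.0 kcal/mol and -0.3 kcal/mol; this step's correction lies at the lower end of that range. The rule to carry over: electronic barrier less 1.2 kcal/mol gives the barrier with zero-point energy, within 0.9 kcal/mol for at least four in five counted steps. 45.1 kcal/mol less 1.2 kcal/mol leaves 43.9 kcal/mol; computed: 43.1 kcal/mol; the gap, 0.8 kcal/mol, lies inside the margin.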